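A: The bonds at stake are plain in `Fc1ccccc1[C@@H:5]([F:7])[CH2:1][SiH3:9]>>Fc1ccccc1[CH:5]=[CH2:1].[F:7][SiH3:9]`: Si9-F7 forms, Si9-C1 breaks and C5-F7 breaks. Si9-F7 is the one new bond; the other two are the bonds that go.

B: Read the reactant for me. Which atom carries what?

A: In `Fc1ccccc1[C@@H:5]([F:7])[CH2:1][SiH3:9]`, C5 is a stereocentre bearing F7, one hydrogen and the benzene ring, which has its own fluorine at the ortho position. C1 is the methylene group next to C5, and it carries the silyl group through Si9.

B: And the far side of the arrow?

A: Two molecules: `[CH2:1]=[CH:5]c1ccccc1F`, where C1-C5 rises to a double bond, and `[F:7][SiH3:9]`, where Si9 holds F7. The ring and its fluorine stand unchanged on both sides.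

B: So F7 moves from C5 to Si9, and Si9 leaves C1. What kind of step is that, as drawn?

A: As drawn, from left to right, this step is a four-centre beta-elimination of a 2-substituted ethylsilane.

B: The reacting atoms are then C1, C5, F7 and Si9. What do we watch?

A: Those four atoms, taken along the path from its reactant end. What follows is electronic energy at B3LYP-D3(BJ)/def2-SVP in the gas phase wherever nothing else is named, with each barrier counted from the minimum at the reactant end of the path. Also, by bond order is meant the Wiberg bond order in the IAO basis, by charge the IAO charge.

B: Where do these atoms stand at the start of the stretch?

A: Take the three bonds at Si9 and C5: at 3% of the stretch of the path in which the bonds change the electronic energy at B3LYP-D3(BJ)/def2-SVP in the gas phase is 6.0 kcal/mol above the minimum at the reactant end of the path, with Si9-F7 at 2.36 Å (bond order 0.07), Si9-C1 at 1.91 Å (0.88), C5-F7 at 1.44 Å (0.80).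

B: Where does the transition state lie?

A: The transition state comes at 48% of the stretch of the path in which the bonds change. Judged by how far the bond changes have come at the transition state, 49% on average (under 40% early, over 60% late), the transition state is central; the per cent of the stretch says where it lies on the way, which is another measure.

B: How high is it?

A: The calculation gives a barrier in electronic energy above the minimum at the reactant end of the path at B3LYP-D3(BJ)/def2-SVP in the gas phase that comes to 28.8 kcal/mol. Beside it stands a barrier in electronic energy above the minimum at the reactant end of the path at ωB97M-V/def2-TZVP//B3LYP-D3(BJ)/def2-SVP in the gas phase that comes to 27.5 kcal/mol.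

B: At the transition state itself, which of the two breaking bonds is further along?

A: At the transition state, C5-F7 is further along than Si9-C1.

B: And over the whole path, do the bonds change together or one after the other?

A: Along the path Si9-C1 lags behind C5-F7. For these two bonds, C5-F7 reaches half of its change at 40% of the stretch of the path in which the bonds change, and Si9-C1 reaches half of its change at 58% of that stretch. Along the path the bonds change in one stage.

B: Show me C5-F7 and Si9-C1 at the next point, with Si9-F7 beside them.

A: For these three bonds, at 51% of the stretch of the path in which the bonds change the electronic energy at B3LYP-D3(BJ)/def2-SVP in the gas phase is 28.6 kcal/mol above the minimum at the reactant end of the path, with Si9-F7 at 1.86 Å (bond order 0.37), Si9-C1 at 2.08 Å (0.55), C5-F7 at 1.97 Å (0.25). The point at 51% of that stretch is not the path's end: its energy stands 46.2 kcal/mol above the minimum at the product end of the path. The calculation closes the step with a reaction energy in electronic energy between the minima at the two ends of the path at B3LYP-D3(BJ)/def2-SVP in the gas phase that comes to -17.6 kcal/mol.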